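`[N-:3]=[N+:1]=[O:9].C/[CH:5]=[CH:8]\CC#N`

Let us take this one together, and look first at a ring of five atoms, N3, N1, O9, C8 and C5, the ring in which the bonds change. Here is the reaction that contains it: `[N-:3]=[N+:1]=[O:9].C/[CH:5]=[CH:8]\CC#N>>C[C@@H:5]1[N:3]=[N:1][O:9][C@@H:8]1CC#N`.

As drawn, from left to right, this step is a 1,3-dipolar cycloaddition of nitrous oxide to an alkene.

Which partner brings which atoms? The molecule `[N-:3]=[N+:1]=[O:9]` brings the chain N3, N1, O9, with N1 in the middle, and `C/[CH:5]=[CH:8]\CC#N` brings C5 and C8, joined by a double bond. What hangs on those two carbons? C5 carries a methyl group, and C8 carries a methylene that bears the cyano group. And the charges? As drawn, N3 has a formal minus charge and N1 a formal plus charge, and in the drawn ring neither atom has a formal charge.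

So what has to happen to close the ring? Two bonds form, O9-C8 and N3-C5. In the drawing, O9-N1 drops to a single bond, and C8-C5 drops to a single bond too. You can now walk round the new ring: C5, N3, N1, O9, C8 and back to C5.

You will want two conventions in hand for what comes. Here the level is B3LYP-D3(BJ)/def2-SVP in the gas phase, energies are told in electronic energy and a barrier is measured from the complex of the two partners, save where something else is named. Also, by bond order is meant the Wiberg bond order in the IAO basis.

Now keep your eye on O9-C8 and N3-C5. How high does the path go, and where do these atoms stand there? The point at 45% of the stretch of the path in which the bonds change has an electronic energy at B3LYP-D3(BJ)/def2-SVP in the gas phase of 27.3 kcal/mol above the complex of the two partners, with 2.08 Å for O9-C8 (bond order 0.33), 2.01 Å for N3-C5 (0.44).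

What barrier does that make? The calculation gives a 27.3 kcal/mol barrier at B3LYP-D3(BJ)/def2-SVP in the gas phase, in electronic energy, above the complex of the two partners. Beside it stands a 31.3 kcal/mol barrier at ωB97M-V/def2-TZVP//B3LYP-D3(BJ)/def2-SVP in the gas phase, in electronic energy, above the complex of the two partners.

Where does the transition state lie? Early or late is judged here by the bond orders: on average the two forming bonds have come 40% of their way at the transition state (early under 40%, late over 60%), which makes it central; the place on the way, in per cent of the stretch, is a second measure. On the second measure, 45% of the stretch of the path in which the bonds change lies before the transition state. The path has a single stage.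

Now take O9-C8 and N3-C5 once again, on the far side of the transition state. What are their lengths and bond orders there? The point at 77% of the stretch of the path in which the bonds change has an electronic energy at B3LYP-D3(BJ)/def2-SVP in the gas phase of 15.2 kcal/mol above the complex of the two partners, with 1.79 Å for O9-C8 (bond order 0.68), 1.69 Å for N3-C5 (0.81).

At 77% of that stretch the path is not yet at its end: the energy there lies 20.1 kcal/mol above the minimum at the product end of the path. The step as a whole comes with a -4.9 kcal/mol reaction energy at B3LYP-D3(BJ)/def2-SVP in the gas phase, in electronic energy, between the minima at the two ends of the path.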